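The one change between these two reactions is the group hanging off the methylene carbon of a terminal alkyne: a (methoxycarbonyl)methyl group in one, a 2-fluorophenyl group in the other. The reaction with the (methoxycarbonyl)methyl group is `COC(=O)CC[C:1]#[CH:6].C[S:2][OH:4]>>COC(=O)CC[C:1](=[CH2:6])[S@@:2](C)=[O:4]`, and the one with the 2-fluorophenyl group is `Fc1ccccc1C[C:1]#[CH:6].C[S:2][OH:4]>>C[S@:2]([C:1](Cc1ccccc1F)=[CH2:6])=[O:4]`. The sulfur partner is the same in both.

Reading the drawings, two bonds form and one breaks. H4 leaves O4 and ends up on C6, the terminal carbon, while S2 bonds to C1, the inner carbon. O4 stays on S2. The varied group stands on no atom that gains or loses a bond, but on a neighbour of one: that neighbour is the methylene carbon, and the group is attached to it.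

Does a change at that distance reach the barrier at all? Does it touch the way the new bonds form? Does it alter where the step ends?

The barrier is the place to start, and here the level is ωB97M-V/def2-TZVP//B3LYP-D3(BJ)/def2-SVP in the gas phase, energies are told in electronic energy and a barrier is measured from the complex of the two partners, save where something else is named. For this pair, from the 2-fluorophenyl member to the (methoxycarbonyl)methyl member the barrier in electronic energy above the complex of the two partners at ωB97M-V/def2-TZVP//B3LYP-D3(BJ)/def2-SVP in the gas phase goes up by 1.5 kcal/mol, from 18.9 kcal/mol to 20.4 kcal/mol.

Now the transition states, member by member, where by bond order is meant the Wiberg bond order in the IAO basis, at B3LYP-D3(BJ)/def2-SVP. C1 is the reacting atom joined to the methylene carbon. The bond to ask about is therefore C1-S2, and then the two bonds at H4, C6-H4 and O4-H4. How far has each one come, and how evenly do they change? The two members are about the same in the mean share of their change in bond order that the three forming and breaking bonds have made, the share of its change in bond order that C6-H4 has made, the share of its change in bond order that C1-S2 has made, the share of its change in bond order that O4-H4 has made and the synchronicity, all at the transition state. As for the position along the path, the transition state is early in both members.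

What of the hydrogen in each member taken alone? C6-H4 and O4-H4 are about equally far along at the transition state of the (methoxycarbonyl)methyl member, and O4-H4 and C6-H4 are about equally far along at the transition state of the 2-fluorophenyl member.

Both paths finish with S2 on C1, a methylene end at C6, and O4 still on S2. Comparing those end points, the reaction energy in electronic energy between the minima at the two ends of the path at ωB97M-V/def2-TZVP//B3LYP-D3(BJ)/def2-SVP in the gas phase for the (methoxycarbonyl)methyl member, -23.4 kcal/mol, is higher than that for the 2-fluorophenyl member, -25.5 kcal/mol.

How far does the barrier gap hang on the method? The calculation carries a second pair of barriers for the reader to set beside the first. The (methoxycarbonyl)methyl member has an 18.0 kcal/mol barrier in electronic energy above the complex of the two partners at B3LYP-D3(BJ)/def2-SVP in the gas phase for the (methoxycarbonyl)methyl member. The 2-fluorophenyl member has a 16.1 kcal/mol barrier in electronic energy above the complex of the two partners at B3LYP-D3(BJ)/def2-SVP in the gas phase for the 2-fluorophenyl member.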